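`C=C[C:4]#[N+:7][O-:1].COC(=O)[C:3]1=[CH:2]C(=O)C=CC1=O`

A vinyl group stands on C4 and a methyl ester group on C3 in the reaction as drawn, `C=C[C:4]#[N+:7][O-:1].COC(=O)[C:3]1=[CH:2]C(=O)C=CC1=O>>C=C[C:4]1=[N:7][O:1][C@:3]2(C(=O)OC)C(=O)C=CC(=O)[C@H:2]12`. The step drawn here, read from left to right, is a 1,3-dipolar cycloaddition of a nitrile oxide to an alkene.

In the nitrile oxide, C4 bears the vinyl group and no hydrogen, and it is triple-bonded to N7. N7 carries the formal positive charge and is bonded to the terminal oxygen O1, which carries the formal negative charge. The alkene partner is a six-membered ring with two ketone carbonyl groups at opposite ring positions and two carbon-carbon double bonds. The reacting double bond is C2-C3. The other double bond has one hydrogen on each of its carbons and stands apart from the reacting atoms. The two alkene carbons differ in what they bear: C3 holds the ester group and is bonded to one ring carbonyl carbon, while C2 holds a hydrogen and is bonded to the other ring carbonyl carbon.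

Two bonds form. C4-C2 joins the nitrile oxide carbon to the hydrogen-bearing alkene carbon, and O1-C3 joins the oxygen to the ester-bearing alkene carbon. In the same step C4-N7 drops to a double bond and C2-C3 drops to a single bond. The vinyl group, the ester group and the ring carbonyl groups are drawn unchanged.

The product has a new ring of five atoms, C4, N7, O1, C3 and C2, fused to the six-membered ring and free of formal charges. C3 now bears O1 and the ester group and has no hydrogen, C2 bears C4 and its hydrogen, and both are drawn as stereocentres.

Both barriers are electronic energies in the gas phase, counted from the complex of the two partners, on geometries from B3LYP-D3(BJ)/def2-SVP. From the separated molecules this step's barrier at B3LYP/def2-SVP reads 10.5 kcal/mol; they first bind to a complex 2.9 kcal/mol below them, and from that complex the barriers here are counted. Keep basis-set superposition in mind: with a double-zeta basis, partners that sit close use each other's basis functions, so the complex and the saddle point both come out a few kcal/mol too low relative to the separated molecules. From B3LYP/def2-SVP to B3LYP-D3(BJ)/def2-SVP this step's barrier goes from 13.4 kcal/mol to 11.3 kcal/mol: by -2.1 kcal/mol. Its class, 1,474 steps computed alike, has a median of -2.3 kcal/mol for that change, with eight of ten from -3.4 kcal/mol to -1.2 kcal/mol: this step lies inside that span. The barrier at B3LYP/def2-SVP with the class's median added came within 1.1 kcal/mol of the barrier at B3LYP-D3(BJ)/def2-SVP in eight of ten or more of these steps: allow for as much on a next step of the class. This step's own sum, 11.1 kcal/mol, misses its barrier at B3LYP-D3(BJ)/def2-SVP by 0.2 kcal/mol: within the allowance; with nothing added the two barriers lie 2.1 kcal/mol apart; this step is itself among the 1,474 steps counted.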